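Notes to self on this step: `Fc1ccc([N:6]=[N+:5]=[N-:4])cc1.CC(=O)N[C:7](C)=[CH2:2]>>CC(=O)N[C@@:7]1(C)[N:4]=[N:5][N:6](c2ccc(F)cc2)[CH2:2]1`. Two bonds have to be made, N6-C2 and N4-C7. C2-C7 drops to a single bond, and N6-N5 drops to a single bond too. N4-N5 is drawn double on both sides. Every atom of both reactants stays in the drawn product, with no fragment leaving. The step drawn here, read from left to right, is a 1,3-dipolar cycloaddition of an azide to an alkene.

Reading the labels off the drawing: N6 is the azide nitrogen bonded to the fluorophenyl ring, N5 is the central nitrogen, and N4 is the terminal one. The azide is drawn with a positive charge on N5 and a negative charge on N4; the product carries neither. C2 is the methylene end of the double bond. C7 is the other end and bears a methyl group and the nitrogen of the acetamide group. So N6 ends up on the methylene carbon and N4 on the substituted carbon. C2 and C7 stay bonded to each other and N5 still links N4 to N6, so a ring closes with five atoms: C7, N4, N5, N6 and C2. In the product C7 has four different neighbours: the methyl carbon, the acetamide nitrogen, N4 and C2. The fluorophenyl ring and the acetamide group change none of their drawn bonds.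

Conventions for these notes: here the level is B3LYP-D3(BJ)/def2-SVP in the gas phase, energies are told in electronic energy and a barrier is measured from the complex of the two partners, save where something else is named. Also, charges are IAO charges and bond orders are Wiberg bond orders in the IAO basis.

The atoms to watch are N6, C2, N4 and C7: at 25% of the stretch of the path in which the bonds change, the electronic energy at B3LYP-D3(BJ)/def2-SVP in the gas phase is 21.3 kcal/mol above the complex of the two partners, with N6-C2 at 2.26 Å (bond order 0.18), N4-C7 at 2.34 Å (0.16).

Where does the transition state lie? In the calculation, 41% of the stretch of the path in which the bonds change lies before the transition state. How high is it? The climb comes out as a 23.8 kcal/mol barrier at B3LYP-D3(BJ)/def2-SVP in the gas phase, in electronic energy, above the complex of the two partners. Right beside it stands a 27.1 kcal/mol barrier at ωB97M-V/def2-TZVP//B3LYP-D3(BJ)/def2-SVP in the gas phase, in electronic energy, above the complex of the two partners. What does the progress of the bonds say of that transition state? Judged by how far the bond changes have come at the transition state, 35% on average (under 40% early, over 60% late), the transition state is early; the per cent of the stretch says where it lies on the way, which is another measure.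

The path runs in one stage. Do N6-C2 and N4-C7 change together or one after the other? Along the path N6-C2 and N4-C7 change together.

Watch N6-C2 and N4-C7 once more: at 96% of the stretch of the path in which the bonds change, the electronic energy at B3LYP-D3(BJ)/def2-SVP in the gas phase is 7.3 kcal/mol below the complex of the two partners, with N6-C2 at 1.56 Å (bond order 0.92), N4-C7 at 1.62 Å (0.87).

From the point at 96% of that stretch the energy has 10.5 kcal/mol yet to fall to the minimum at the product end of the path. For this step, the calculation gives a -17.8 kcal/mol reaction energy at B3LYP-D3(BJ)/def2-SVP in the gas phase, in electronic energy, between the minima at the two ends of the path.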